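`[CH2:1]=[N+:6]=[N-:7].C[C:4](C1CC1)=[CH2:8]`

Notes to self, groups first. C4 of the alkene `[CH2:8]=[C:4](C)C1CC1` carries a methyl group and a cyclopropyl group, and its partner C8 is a plain methylene end with two hydrogens. The other molecule, diazomethane `[CH2:1]=[N+:6]=[N-:7]`, has two hydrogens on C1, a formal plus charge on N6 and a formal minus charge on N7. The step as drawn: `[CH2:1]=[N+:6]=[N-:7].C[C:4](C1CC1)=[CH2:8]>>C[C@@:4]1(C2CC2)[CH2:1][N:6]=[N:7][CH2:8]1`. As drawn, from left to right, this step is a 1,3-dipolar cycloaddition of a diazo compound to an alkene. On the product side, `C[C:4]1(C2CC2)[CH2:1][N:6]=[N:7][CH2:8]1` is one neutral molecule, a five-membered ring of three carbons and two nitrogens. N6 and N7 stand next to each other in that ring, joined by a double bond, with no formal charge on either. Two bonds are new: C1-C4 joins the diazo carbon to the substituted alkene carbon, and N7-C8 joins the terminal nitrogen to the methylene end. No link between two atoms is lost outright. C1-N6 drops to a single bond, and C4-C8 drops to a single bond as well. Reaction energies are differences between the separate, relaxed molecules of the two sides; the geometries come from B3LYP-D3(BJ)/def2-SVP and stay the same at both levels; all energies are electronic energies in the gas phase. This step's reaction energy reads -24.1 kcal/mol at B3LYP/def2-SVP and -30.9 kcal/mol at B3LYP-D3(BJ)/def2-SVP; the shift is -6.8 kcal/mol. Within the class, over 719 counted steps, the shift has its median at -7.8 kcal/mol; -9.7 kcal/mol to -6.3 kcal/mol holds eight of ten; among those counted, this step lies inside that span. On a further step of the class, the reaction energy at B3LYP-D3(BJ)/def2-SVP is estimated as the one at B3LYP/def2-SVP less 7.8 kcal/mol, usually to within 1.9 kcal/mol (how far the span above reaches from its median); what the margin covers is the shift's spread among the counted steps, not the error of either level. Applied to this step, the rule turns -24.1 kcal/mol into -31.9 kcal/mol (less 7.8 kcal/mol), where B3LYP-D3(BJ)/def2-SVP gives -30.9 kcal/mol, 1.0 kcal/mol away, inside the margin.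

How often such an estimate holds was counted on some computed cases of the class; for further cases it may hold less often.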